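The bonds to be made and broken stand in the reaction `COc1ccc([S@:7](=[O:9])[S:2][CH3:5])cc1>>COc1ccc([S:7][OH:9])cc1.[S:2]=[CH2:5]`. H5-O9 forms. H5-C5 breaks. S2-S7 breaks.

As drawn, from left to right, this step is a syn elimination of a thiosulfinate over five centres, giving a thiocarbonyl compound and a sulfenic acid.

The reactant is one molecule in which two sulfur atoms are joined to each other, and they differ in what they carry. S7 bears three groups as drawn: the para-methoxyphenyl ring, the oxygen O9 by a double bond, and S2. The drawing also gives S7 a defined configuration. S2 has two neighbours, S7 on one side and the methyl carbon C5 on the other. C5 carries three hydrogens, and H5 is the one that changes partner. O9 has S7 as its sole neighbour and carries no hydrogen in the reactant. Read along the chain, the five centres are O9, S7, S2, C5 and H5, and the new bond joins the two ends of that chain. In the sulfenic acid, O9 is a hydroxyl oxygen, bound by a single bond to S7, which now bears the ring and O9 alone. In the other product, C5-S2 rises to a double bond, leaving S2 terminal and C5 with two hydrogens.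

The two barriers are taken from the reactant at its lowest located minimum; one level serves throughout, B3LYP-D3(BJ)/def2-SVP, for geometries and harmonic frequencies too; free energies are for an ideal gas at 1 atm, 298.15 K; in this class one molecule passes through the saddle point.

From electronic to Gibbs free energy a barrier adds three changes: zero-point energy, thermal enthalpy, and entropy times minus the temperature.

The electronic barrier of this step, 18.6 kcal/mol, becomes 15.3 kcal/mol in free energy: the correction amounts to -3.3 kcal/mol.

Four in five of 32 counted steps of the class show a correction from -3.8 kcal/mol to -2.8 kcal/mol, median -3.3 kcal/mol; this step's correction lies inside that range.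

The rule to carry over: electronic barrier less 3.3 kcal/mol gives the barrier in free energy, within 0.5 kcal/mol for at least four in five counted steps.

Here: 18.6 kcal/mol less 3.3 kcal/mol leaves 15.3 kcal/mol, against 15.3 kcal/mol computed: 0.0 kcal/mol apart, inside the margin. The def2-SVP basis is too small for the bonds of oxidised sulfur. This step's electronic barrier is better taken from ωB97M-V/def2-TZVP, which on the same geometries gives 30.4 kcal/mol.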